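Let us put the step on the board: `COC(=O)[C:9](C)=[N+:7]=[N-:3].CC(=O)OCC[C:5]#[CH:6]>>COC(=O)[C@@:9]1(C)[N:7]=[N:3][C:5](CCOC(C)=O)=[CH:6]1`.

Two bonds have to be made, C9-C6 and N3-C5. As drawn, no bond has to break outright, yet two of the old bonds look different on the right. C9-N7 drops to a single bond. C6-C5 is drawn triple on the left and double on the right. Let us walk round the new ring: C9, N7, N3, C5, C6, and back to C9. That is a ring of five atoms. C9 carries a methyl group and the ester group, and it ends up with four different neighbours. C5 carries the two-carbon chain with the acetate at its end, and C6 keeps its hydrogen. The step drawn here, read from left to right, is a 1,3-dipolar cycloaddition of a diazo compound to an alkyne.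

So what do we mean by the barrier of this step? One saddle point stands on the board, and we can write several numbers beside it, all of them correct. How high is it in the setting we take as our reference? How far does that number move when we keep the geometries and change the level? And what happens to it when we surround the molecules with a continuum? At the saddle point itself, the carbonyl group of the ester on C9 is s-trans to the C9-N7 bond, and the reacting atoms form a ring of five atoms.

To start, we agree on the setting, unless another is named: electronic energy, ωB97M-V/def2-TZVP//B3LYP-D3(BJ)/def2-SVP, the gas phase, with a barrier measured from the separated molecules. With that agreed, the calculation gives a 15.9 kcal/mol barrier in electronic energy above the separated molecules at ωB97M-V/def2-TZVP//B3LYP-D3(BJ)/def2-SVP in the gas phase.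

Now we leave every structure exactly where it is, change only the level, and write the results in one line across the board. With the saddle point and the minima on both sides kept as optimised at B3LYP-D3(BJ)/def2-SVP, the barrier in electronic energy above the separated molecules in the gas phase comes to 10.9 kcal/mol at B3LYP-D3(BJ)/def2-SVP, 18.9 kcal/mol at M06-2X/def2-TZVP, 17.0 kcal/mol at ωB97X-D/6-311+G(d,p) and 15.9 kcal/mol at ωB97M-V/def2-TZVP.

Next we set two of these levels against the level of the geometries, one at a time. Taking the first pair, from B3LYP-D3(BJ)/def2-SVP to M06-2X/def2-TZVP//B3LYP-D3(BJ)/def2-SVP the barrier, counted from the separated molecules, rises by 8.0 kcal/mol; both barriers are in electronic energy in the gas phase. Taking the second pair, from B3LYP-D3(BJ)/def2-SVP to ωB97X-D/6-311+G(d,p)//B3LYP-D3(BJ)/def2-SVP the barrier, counted from the separated molecules, rises by 6.1 kcal/mol; both barriers are in electronic energy in the gas phase.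

Last comes the medium. We stay at the level of the geometries and put a continuum around the molecules in four versions, two for each solvent. How far does the climb move in each? To begin with, going from the gas phase to a conductor-like polarizable continuum model of acetonitrile at B3LYP-D3(BJ)/def2-SVP, in electronic energy, raises the barrier, counted from the separated molecules, by 2.0 kcal/mol. For the same solvent with its second model, going from the gas phase to the SMD (solvation model based on density) continuum model of acetonitrile at B3LYP-D3(BJ)/def2-SVP, in electronic energy, raises the barrier, counted from the separated molecules, by 1.3 kcal/mol. Turning to the other solvent, going from the gas phase to a conductor-like polarizable continuum model of toluene at B3LYP-D3(BJ)/def2-SVP, in electronic energy, raises the barrier, counted from the separated molecules, by 1.2 kcal/mol. With its second model, going from the gas phase to the SMD (solvation model based on density) continuum model of toluene at B3LYP-D3(BJ)/def2-SVP, in electronic energy, moves the barrier, counted from the separated molecules, by 0.9 kcal/mol: the two values count as about the same.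

That leaves the question of where the step leads. The reaction comes to a -40.6 kcal/mol reaction energy in electronic energy between the minima at the two ends of the path at B3LYP-D3(BJ)/def2-SVP in the gas phase. The same step comes to a -45.3 kcal/mol reaction energy in electronic energy between the minima at the two ends of the path at ωB97M-V/def2-TZVP//B3LYP-D3(BJ)/def2-SVP in the gas phase.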